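`Cl[C:5]([CH:1]=[CH2:6])=[CH2:7].CSC1=CC(=O)[CH:9]=[CH:4]C1=O`

The bonds we have to make are C6-C9 and C7-C4, and the step as drawn is `Cl[C:5]([CH:1]=[CH2:6])=[CH2:7].CSC1=CC(=O)[CH:9]=[CH:4]C1=O>>CSC1=CC(=O)[C@@H:9]2[CH2:6][CH:1]=[C:5](Cl)[CH2:7][C@@H:4]2C1=O`. Let us go through the rest of the board slowly. In the open chain that carries the chlorine on C5, C6-C1 drops to a single bond and C5-C7 drops to a single bond, while C1-C5 rises to a double bond. In the six-membered ring with its two carbonyl groups and its sulfur substituent, C9-C4 drops to a single bond. Reading the product around, we go from C9 to C6, C1, C5, C7 and C4 and back to C9, so a new six-membered ring closes on the old one, with the chlorine still on C5.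

As drawn, from left to right, this step is a Diels-Alder reaction.

We locate the saddle point and the minima on both sides at B3LYP-D3(BJ)/def2-SVP. At that saddle point the reacting atoms form a ring of six atoms, and the shape is endo. Every other level we use is a single point on these same geometries. Two things stay open on the board. How high does the saddle point stand? And what does going to another level do to that height?

The level is B3LYP-D3(BJ)/def2-SVP in the gas phase, the energies are given in electronic energy and a barrier is counted from the separated molecules, unless something else is named.

We take the shifts before the heights. Set against B3LYP-D3(BJ)/def2-SVP, M06-2X/6-31G(d)//B3LYP-D3(BJ)/def2-SVP raises the barrier, counted from the separated molecules, by 4.0 kcal/mol; both barriers are in electronic energy in the gas phase. Turning to the remaining level, set against B3LYP-D3(BJ)/def2-SVP, ωB97X-D/def2-SVP//B3LYP-D3(BJ)/def2-SVP raises the barrier, counted from the separated molecules, by 5.3 kcal/mol; both barriers are in electronic energy in the gas phase.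

Now the heights, in the same order, with the geometry's own level at the head of the list. The calculation places the saddle point at a 5.9 kcal/mol barrier in electronic energy above the separated molecules at B3LYP-D3(BJ)/def2-SVP in the gas phase. The first single point gives a 9.9 kcal/mol barrier in electronic energy above the separated molecules at M06-2X/6-31G(d)//B3LYP-D3(BJ)/def2-SVP in the gas phase. The second single point comes to an 11.2 kcal/mol barrier in electronic energy above the separated molecules at ωB97X-D/def2-SVP//B3LYP-D3(BJ)/def2-SVP in the gas phase.

A further question remains for the two ends of the step: how does the product stand against the separated reactants at each of these levels? We start from the optimised minima and find a -44.3 kcal/mol reaction energy in electronic energy between the separate, relaxed molecules of the two sides at B3LYP-D3(BJ)/def2-SVP in the gas phase. The first single point has a -49.8 kcal/mol reaction energy in electronic energy between the separate, relaxed molecules of the two sides at M06-2X/6-31G(d)//B3LYP-D3(BJ)/def2-SVP in the gas phase. The second single point gives a -53.0 kcal/mol reaction energy in electronic energy between the separate, relaxed molecules of the two sides at ωB97X-D/def2-SVP//B3LYP-D3(BJ)/def2-SVP in the gas phase.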